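`N[CH:3]([CH:5]=O)[CH:8](O)[CH2:6]O`

Let us put the bonds on the board. C6-C5 forms, C8-C6 breaks and C3-C5 breaks, and between them C8-C3 rises to a double bond. The whole step is `N[CH:3]([CH:5]=O)[CH:8](O)[CH2:6]O>>N/[CH:3]=[CH:8]\O.O=[CH:5][CH2:6]O`.

We read the reactant `N[CH:3]([CH:5]=O)[CH:8](O)[CH2:6]O` atom by atom. C3 carries the amino group and the aldehyde carbon C5. Its neighbour C8 carries a hydroxyl group and the hydroxymethyl carbon C6. So C5 and C6 hang on adjacent carbons, and each has to let go of its own carbon while the two join one another. What is left of the backbone is `N/[CH:3]=[CH:8]\O`, with amino and hydroxyl groups on the two ends of the new double bond. The two departing carbons make up `O=[CH:5][CH2:6]O`.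

At the saddle point the reacting atoms C3, C5, C6 and C8 form a ring of four atoms.

Now we need a convention before any energy goes on the board: the level is B3LYP-D3(BJ)/def2-SVP in the gas phase and the energies are given in electronic energy, unless something else is named; a barrier is counted from the minimum at the reactant end of the path. The saddle point and the minima on both sides are optimised there, and the other levels are single points on those structures.

What do we want to know? How high is the climb to this four-atom ring at the geometry's own level? What does the same climb come to once the dispersion term is taken out, and what with the other level? And where does the product pair lie?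

Barriers to begin with: the barrier in electronic energy above the minimum at the reactant end of the path in the gas phase, always with the saddle point and the minima on both sides as optimised at B3LYP-D3(BJ)/def2-SVP, comes to 69.1 kcal/mol at B3LYP-D3(BJ)/def2-SVP, 69.0 kcal/mol at B3LYP/def2-SVP and 75.0 kcal/mol at M06-2X/def2-TZVP.

Next the reaction energies, in the same order of levels. For the geometry's own level the calculation finds an 18.7 kcal/mol reaction energy in electronic energy between the minima at the two ends of the path at B3LYP-D3(BJ)/def2-SVP in the gas phase. The single points then yield a 17.5 kcal/mol reaction energy in electronic energy between the minima at the two ends of the path at B3LYP/def2-SVP//B3LYP-D3(BJ)/def2-SVP in the gas phase. The third entry on the board is a 19.7 kcal/mol reaction energy in electronic energy between the minima at the two ends of the path at M06-2X/def2-TZVP//B3LYP-D3(BJ)/def2-SVP in the gas phase.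

Now the shifts of the barrier against the geometry's own level. As for dispersion, at B3LYP-D3(BJ)/def2-SVP, in electronic energy, the D3(BJ) dispersion term moves the barrier, counted from the minimum at the reactant end of the path, by 0.0 kcal/mol, which counts as about the same. And for the last level, in electronic energy in the gas phase, the change from B3LYP-D3(BJ)/def2-SVP to M06-2X/def2-TZVP//B3LYP-D3(BJ)/def2-SVP raises the barrier, counted from the minimum at the reactant end of the path, by 5.9 kcal/mol.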